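`C[c:7]1o[c:5](O)[cH:2][c:8]1C`

Bonds to make and break among C5, C7, C2 and C8, read off the labelled drawing: `C[c:7]1o[c:5](O)[cH:2][c:8]1C>>C[C@@:7]12O[C@:5]1(O)[CH:2]=[C:8]2C`. This step is classed by the bonds that change in it: a carbon-carbon bond forms, an aromatic carbon-carbon bond becomes a double bond, two aromatic carbon-carbon bonds become single bonds and two aromatic carbon-oxygen bonds become single bonds; the other members are steps that start from one molecule, taken from a public data set and computed anew, that share this pattern. The class takes in which changing bonds share an atom and leaves out all else in a structure; in size the members go up to 10 non-hydrogen atoms.

The reactant is one neutral molecule with a five-membered furan ring. The ring oxygen links C7 and C5, and the carbon path between those two runs C7, C8, C2, C5. C7 carries a methyl group, C8 a second methyl group, C2 a hydrogen and C5 a hydroxy group. C5-C7 forms across the ring, joining the two carbons that flank the oxygen. No bond breaks outright in the drawing. C5-C2 drops to a single bond, C7-C8 drops to a single bond, and C8-C2 rises to a double bond. The product is bicyclic: a three-membered ring of C5, C7 and the oxygen shares the new bond with a four-membered ring of C5, C2, C8 and C7. C5 now bears four single bonds, one of them to its hydroxy group, and C7 bears four single bonds, one of them to its methyl group. Both are drawn as stereocentres.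

In this class one molecule passes through the saddle point; its barriers here are measured from the minimum at the reactant end of the path, at B3LYP-D3(BJ)/def2-SVP, gas phase, on that level's own geometries and harmonic frequencies. A barrier with zero-point energy is the electronic barrier plus the change in the energy that vibrations retain at absolute zero. With zero-point energy the barrier of this step reads 88.3 kcal/mol, in electronic energy 91.3 kcal/mol: they differ by the correction, -3.0 kcal/mol. Four in five of 57 counted steps of the class show a correction from -3.2 kcal/mol to -2.1 kcal/mol, median -2.8 kcal/mol; this step's correction lies inside that range. With 2.8 kcal/mol taken off, the electronic barrier met the barrier with zero-point energy within 0.7 kcal/mol in at least four of five counted steps; the same serves for a further step of the class. On this step the rule predicts 88.5 kcal/mol, the calculation finds 88.3 kcal/mol, 0.2 kcal/mol away, inside the margin.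

How often such an estimate holds was counted on some computed cases of the class; for further cases it may hold less often.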